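Start with the groups on the reacting atoms in `ClC(Cl)(Cl)[C:8]([O:7][C@@H:5](c1cccnc1)[CH:9]=[CH2:3])=[NH:6]`. C8 carries a trichloromethyl group and is bonded to O7 and, through a double bond, to N6, which bears one hydrogen. O7 is joined to C5, a stereocentre as drawn, which holds a pyridine ring, one hydrogen and C9. C9 bears one hydrogen and is double-bonded to C3, the methylene end of a vinyl group. The product is the amide `ClC(Cl)(Cl)[C:8](=[O:7])[NH:6][CH2:3]/[CH:9]=[CH:5]\c1cccnc1`. As drawn, from left to right, this step is a [3,3]-sigmatropic rearrangement of an allylic imidate to an amide (the Overman type).

The new bond is N6-C3, which puts the nitrogen on the methylene carbon at the end of the vinyl group. O7-C5 breaks, which takes the oxygen off the carbon that holds the pyridine ring. In the same step C8-O7 rises to a double bond, the carbonyl of the amide, and N6-C8 drops to a single bond. C5-C9 rises to a double bond and C9-C3 drops to a single bond. This new double bond stands next to the pyridine ring and is drawn cis, with the ring and C3 on the same side. In the product C5 holds the pyridine ring, one hydrogen and C9, and it is no stereocentre. C3 holds two hydrogens, C9 and N6, and N6 holds one hydrogen, C8 and C3.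

Each barrier stands above the reactant at its lowest located minimum; the level is B3LYP-D3(BJ)/def2-SVP throughout, and the kind of energy is electronic; nothing was optimised in a solvent model: the gas-phase geometries are kept, and the energy in such a model is computed on them as they are. The transition state computed for this step is a chair. This step's barrier stands at 26.8 kcal/mol in the gas phase and at 26.0 kcal/mol in a conductor-like polarizable continuum model of toluene: the change of medium shifts the barrier by -0.8 kcal/mol. Looking at all 395 counted steps of this class, a median shift of -1.0 kcal/mol is found, and a span of -1.7 kcal/mol to -0.2 kcal/mol for eight of ten; this step belongs to those counted and lies within that span. With a further step of the class in view, the barrier in the conductor-like model of toluene is estimated as the one in the gas phase less 1.0 kcal/mol; the margin that goes with the estimate is 0.8 kcal/mol (so far does the span reach from its median); the margin takes up the spread of the shift: how near a continuum model comes to a real solvent is another matter; more than half of the median shift is margin here (0.8 kcal/mol of 1.0 kcal/mol): the direction carries to a further step, the size much less so. For the step at hand, 26.8 kcal/mol less 1.0 kcal/mol gives 25.8 kcal/mol; the barrier computed in the conductor-like model of toluene is 26.0 kcal/mol, so that 0.2 kcal/mol lies between the two, inside the margin; had nothing been taken off, 0.8 kcal/mol would lie between the two. B3LYP-D3(BJ)/def2-SVP puts this step's gas-phase barrier too low: on the same geometries ωB97M-V/def2-TZVP gives 34.9 kcal/mol.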